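`FC(F)(F)[C:5]1=[C:2](c2ccccc2)[O:8][C:1](=[O:9])[C:6]1=[O:10]`

Bonds to make and break: find O8-C1 and C1-C6 in `FC(F)(F)[C:5]1=[C:2](c2ccccc2)[O:8][C:1](=[O:9])[C:6]1=[O:10]>>[O+:9]#[C-:1].FC(F)(F)[C:5]([C:2](c1ccccc1)=[O:8])=[C:6]=[O:10]`. As drawn, from left to right, this step is a loss of carbon monoxide from a furan-2,3-dione to an alpha-oxoketene.

Left side, one molecule: a five-membered ring with one oxygen in it. C1 is the ring carbon that carries O9 as a carbonyl oxygen, and its two ring bonds run to O8 and C6. C6 carries the second carbonyl oxygen, O10. The ring's carbon-carbon double bond is C5-C2, with the trifluoromethyl group on C5 and a phenyl ring on C2.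

Right side, two molecules. One is carbon monoxide, `[C-:1]#[O+:9]`, built from C1 and O9 alone and drawn with a formal negative charge on C1 and a formal positive charge on O9. The other is the open-chain ketene `O=C=C(C(=O)c1ccccc1)C(F)(F)F`, which holds every remaining heavy atom.

Gone on the product side: O8-C1 and C1-C6, the two bonds that break. No pair of atoms that stood apart in the reactant is joined in the products, and the new bonds are new in order alone. C1-O9 rises to a triple bond. C6-C5 rises to a double bond, which gives the ketene its cumulated chain ending at O10. O8-C2 rises to a double bond, making O8 a ketone oxygen. C5-C2 drops to a single bond, leaving C2 as the carbonyl carbon of a benzoyl group on C5.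

Throughout this class one molecule becomes two; both reaction energies are differences between the separate, relaxed molecules of the two sides, product side less reactant side; everything here is at B3LYP-D3(BJ)/def2-SVP in the gas phase, the geometries and harmonic frequencies too; 298.15 K, every species an ideal gas at 1 atm. In electronic energy the reaction energy is 23.3 kcal/mol, in free energy 7.5 kcal/mol: this step's correction comes to -15.8 kcal/mol. One molecule ends as two, so vibration has turned into free motion: the entropy term alone comes to -13.3 kcal/mol; the rest of the correction, -2.5 kcal/mol, is zero-point energy and thermal enthalpy. Over 8,144 computed steps of every class in which one molecule becomes two (up to 24 non-hydrogen atoms), the correction has a median of -15.1 kcal/mol, and four in five lie between -17.1 kcal/mol and -13.3 kcal/mol; a step of an unknown class can go by this: take 15.1 kcal/mol off its electronic reaction energy, give or take 2.0 kcal/mol. The margin is too narrow for some kinds of splitting, though, which take off about 18 kcal/mol. Among 350 counted steps of this class the median correction is -15.7 kcal/mol; -16.2 kcal/mol to -14.9 kcal/mol holds four in five; this step lies inside that range. The reaction energy in free energy of a further step of this class is estimated by its electronic reaction energy less 15.7 kcal/mol, the margin being 0.8 kcal/mol, that range's farthest reach from its median; the margins told here describe the correction's spread, not the reaction energy's accuracy. On this step, by the count of molecules alone, 23.3 kcal/mol less 15.1 kcal/mol gives 8.2 kcal/mol, 0.7 kcal/mol from the computed 7.5 kcal/mol: inside the count's margin of 2.0 kcal/mol. With the class known, 23.3 kcal/mol less 15.7 kcal/mol comes to 7.6 kcal/mol, which leaves 0.1 kcal/mol to the computed 7.5 kcal/mol, inside the class's margin of 0.8 kcal/mol; on this step the class's rule is the closer of the two. On the same geometries the more reliable ωB97M-V/def2-TZVP gives this step an electronic reaction energy of +14.3 kcal/mol.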